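`COC(OC)[C:7](=[O:8])[CH:3]=[C:9]=[O:5].C[C:2]#[CH:10]>>COC(OC)[c:7]1[o:8][cH:10][c:2](C)[c:9](=[O:5])[cH:3]1`

`c1cc([C:7]([CH:3]=[C:9]=[O:5])=[O:8])ccn1.C[C:2]#[CH:10]>>C[c:2]1[c:9](=[O:5])[cH:3][c:7](-c2ccncc2)[o:8][cH:10]1`

Read from left to right, both reactions drawn here are of one class: each is a [4+2] cycloaddition of an alpha-oxoketene with an alkyne to a 4H-pyran-4-one.

The dimethoxymethyl member and the 4-pyridyl member share one alkyne, propyne, whose C2 carries the methyl group and whose C10 carries the terminal hydrogen. They also share the reacting chain of the alpha-oxoketene, in which C7 bears the ketone oxygen O8 and is joined through C3 to C9, the ketene carbon bearing O5. Two bonds form in each reaction: O8-C10 and C9-C2. No bond breaks as drawn: C7-C3 rises to a double bond, O8-C7 drops to a single bond, and C3-C9 drops to a single bond. C10-C2 is a triple bond in the alkyne and a double bond in the product. The one group that is changed stands on C7. In the dimethoxymethyl member C7 carries a carbon with two methoxy groups and one hydrogen; in the 4-pyridyl member C7 carries a pyridine ring through the ring carbon opposite the nitrogen. C7 forms neither new bond and stands next to O8, an end of O8-C10. Each product holds a six-membered ring of five carbons and one oxygen, with a carbonyl group in it. In each ring the methyl group stands on C2, O5 stands on C9, and the changed group stands on C7.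

Which barrier is the lower is said only for gaps over 1.0 kcal/mol; all barriers here are electronic energies in the gas phase; a barrier means, for both members, the height above the separated molecules; one set of geometries, from B3LYP-D3(BJ)/def2-SVP, serves both levels.

For the dimethoxymethyl member the barrier at M06-2X/def2-TZVP is 26.3 kcal/mol, for the 4-pyridyl member it is 25.1 kcal/mol; between the two lies a gap of 1.2 kcal/mol, the 4-pyridyl member being the lower.

The dimethoxymethyl member's barrier stands at 25.5 kcal/mol and the 4-pyridyl member's at 24.2 kcal/mol at ωB97M-V/def2-TZVP: the two lie 1.3 kcal/mol apart, and the 4-pyridyl member has the lower barrier.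

The dimethoxymethyl member's barrier moves by -0.8 kcal/mol from M06-2X/def2-TZVP to ωB97M-V/def2-TZVP, the 4-pyridyl member's by -0.9 kcal/mol: the gap (the 4-pyridyl member's barrier less the dimethoxymethyl member's) goes from -1.2 kcal/mol to -1.3 kcal/mol and so moves by 0.1 kcal/mol.

Across 335 counted pairs of 231 reactions in this class, the same change of level moves a barrier by 0.9 kcal/mol in the median and a pair's gap by 0.3 kcal/mol, sizes without sign; eight of ten gaps move by 0.5 kcal/mol or less; where the gap is called at M06-2X/def2-TZVP, in 232 pairs, the order holds at ωB97M-V/def2-TZVP in 213, turns in none and is too close to call in 19; this pair is one of those counted.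

Where a further pair of the class comes in, the gap at ωB97M-V/def2-TZVP is usually found within 0.5 kcal/mol of the gap at M06-2X/def2-TZVP; against a gap's 0.3 kcal/mol, a barrier's own median move is 0.9 kcal/mol: twice as much or more; the 0.5 kcal/mol comes from the spread of the gaps' moves and says nothing of the error of either level.

This pair's own move of the gap, 0.1 kcal/mol, lies within the 0.5 kcal/mol that covers eight cases of ten; the order of the two holds, with the 4-pyridyl member the lower at M06-2X/def2-TZVP as at ωB97M-V/def2-TZVP.

How often such an estimate holds was counted on some computed cases of the class; for further cases it may hold less often.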